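Six atoms make up the ring in which the bonds change at the transition state, and a careful reader asks straight away which six. The reaction as drawn for the difluoromethyl member names them: `CO[c:4]1o[cH:7][cH:8][cH:2]1.FC(F)[CH:1]=[O:9]>>CO[C@:4]12O[C@H:7]([CH:8]=[CH:2]1)[C@H:1](C(F)F)[O:9]2`. Four of the six are carbons of `CO[c:4]1o[cH:7][cH:8][cH:2]1`, namely C4, C2, C8 and C7; the other two are C1 and O9, the carbon and the oxygen of the aldehyde group in `FC(F)[CH:1]=[O:9]`.

What has to happen to these atoms can be read off the drawing. Two bonds form, C7-C1 and C4-O9. C1-O9 drops to a single bond. C7-C8 drops to a single bond, C2-C4 drops to a single bond, and C8-C2 rises to a double bond. The result is `CO[C@@:4]12[CH:2]=[CH:8][C@@H:7](O1)[C@H:1](C(F)F)[O:9]2`, in which C4 and C7 are linked by three bridges: the ring oxygen, the pair C2 and C8, and the pair O9 and C1. C4 keeps its methoxy group throughout.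

What differs from member to member? The methoxy compound is common to all four. The aldehyde partner changes, and the change is the group on C1, which is itself one of the six atoms of the ring. The difluoromethyl member has the partner `[O:9]=[CH:1]C(F)F`, the oxazol-2-yl member `[O:9]=[CH:1]c1ncco1`, the acetoxymethyl member `CC(=O)OC[CH:1]=[O:9]` and the 1,3-dioxolan-2-yl member `[O:9]=[CH:1]C1OCCO1`. In all four, the atom of the group that is bonded to C1 is a carbon. Sorted by shape, oxazol-2-yl and 1,3-dioxolan-2-yl each bring a five-membered ring, with the attached carbon as one of its atoms, while difluoromethyl and acetoxymethyl bring an open chain. Sorted by what the attached carbon carries, there are two fluorines in difluoromethyl, an oxygen and a nitrogen in oxazol-2-yl, two oxygens in 1,3-dioxolan-2-yl, and one oxygen in acetoxymethyl, where that oxygen belongs to an ester group.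

The drawings stop there. How high is each barrier? Does anything else change from member to member along with it? How far has each new bond come at the transition state? Each of these needs a number, and every number needs its terms. Unless the sentence names something else, read every energy as electronic energy at ωB97M-V/def2-TZVP on geometries from B3LYP-D3(BJ)/def2-SVP in the gas phase and every barrier as measured from the separated molecules.

With the terms settled, what does the climb to the transition state cost each member? In rising order of the barrier in electronic energy above the separated molecules at ωB97M-V/def2-TZVP//B3LYP-D3(BJ)/def2-SVP in the gas phase: the difluoromethyl member, 7.0 kcal/mol; the 1,3-dioxolan-2-yl member, 8.4 kcal/mol; the oxazol-2-yl member, 11.6 kcal/mol, and the acetoxymethyl member, 12.0 kcal/mol, about the same. How wide is the spread, and does it stay put when the energies come from the functional used for the geometries? The calculation finds a range of 5.0 kcal/mol between the lowest and the highest value of the barrier in electronic energy above the separated molecules at ωB97M-V/def2-TZVP//B3LYP-D3(BJ)/def2-SVP in the gas phase in the series. Beside it stands a range of 7.3 kcal/mol between the lowest and the highest value of the barrier in electronic energy above the separated molecules at B3LYP-D3(BJ)/def2-SVP in the gas phase in the series.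

The next thing to know is the energy of the whole step, from the two separate molecules to the bridged product. In rising order of the reaction energy in electronic energy between the separate, relaxed molecules of the two sides at ωB97M-V/def2-TZVP//B3LYP-D3(BJ)/def2-SVP in the gas phase: the difluoromethyl member, -12.2 kcal/mol; the 1,3-dioxolan-2-yl member, -10.0 kcal/mol; the acetoxymethyl member, -8.5 kcal/mol; the oxazol-2-yl member, -6.6 kcal/mol. Does the reaction energy go along with the barrier here? Among the four members, in every pair that differs in both, the lower barrier in electronic energy above the separated molecules at ωB97M-V/def2-TZVP//B3LYP-D3(BJ)/def2-SVP in the gas phase goes with the lower reaction energy between the separate, relaxed molecules of the two sides.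

The next question is about the transition state itself. Its description needs terms of its own. Charges are IAO charges and bond orders are Wiberg bond orders in the IAO basis, at B3LYP-D3(BJ)/def2-SVP.

Where along the path does each saddle point stand? The transition state is central in all four members. How far have the two new bonds come? On average the two forming bonds stand at 45% of their change in bond order at the transition state of the difluoromethyl member, and on average the two forming bonds stand at 45% of their change in bond order at the transition state of the acetoxymethyl member. The other two members complete the count: on average the two forming bonds stand at 45% of their change in bond order at the transition state of the 1,3-dioxolan-2-yl member, and on average the two forming bonds stand at 50% of their change in bond order at the transition state of the oxazol-2-yl member.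

A mean can hide a gap between the two bonds, and a sceptic wants that gap looked at. Which of them has come further? At the transition state of the difluoromethyl member, C4-O9 is less advanced than C7-C1, and at the transition state of the 1,3-dioxolan-2-yl member, C4-O9 is less advanced than C7-C1. The remaining pair reads like this: at the transition state of the acetoxymethyl member, C7-C1 is further along than C4-O9, and at the transition state of the oxazol-2-yl member, C4-O9 is less advanced than C7-C1. How evenly do the two bonds change, member by member? In rising order of the synchronicity at the transition state: the 1,3-dioxolan-2-yl member, 0.51, and the acetoxymethyl member, 0.55, and the difluoromethyl member, 0.56, about the same; the oxazol-2-yl member, 0.67.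

A bond order is one measure of a forming bond, and a distance is another. How far apart are C7 and C1 at each saddle point? The optimised structures have a C7-C1 distance of 1.81 Å at the transition state of the difluoromethyl member and a C7-C1 distance of 1.83 Å at the transition state of the oxazol-2-yl member. Next to these come a C7-C1 distance of 1.82 Å at the transition state of the acetoxymethyl member and a C7-C1 distance of 1.78 Å at the transition state of the 1,3-dioxolan-2-yl member.

One question remains, and it concerns the two atoms of the other new bond. What charge does C4 carry in each member? The computed values are a charge of 0.49 e on C4 at the transition state of the difluoromethyl member and a charge of 0.49 e on C4 at the transition state of the oxazol-2-yl member, then a charge of 0.49 e on C4 at the transition state of the acetoxymethyl member and a charge of 0.48 e on C4 at the transition state of the 1,3-dioxolan-2-yl member. And what does O9 carry, the atom that starts out in the aldehyde group? Here the calculation has a charge of -0.56 e on O9 at the transition state of the difluoromethyl member and a charge of -0.54 e on O9 at the transition state of the oxazol-2-yl member. Beside them stand a charge of -0.57 e on O9 at the transition state of the acetoxymethyl member and a charge of -0.59 e on O9 at the transition state of the 1,3-dioxolan-2-yl member.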